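Which bonds change in the step `C=C/[CH:4]=[N+:7](/C)[O-:8].C/[CH:6]=[N:1]/C>>C=C[C@H:4]1[N:7](C)[O:8][N:1](C)[C@H:6]1C`, and what sits at its reacting atoms?

As drawn, from left to right, this step is a 1,3-dipolar cycloaddition of a nitrone to an imine. This way round is one of two ways in which these two partners could add; calculation alone does not settle which way such partners take in an experiment.

Two bonds have to be made, C4-C6 and O8-N1, and the drawing breaks no bond outright. C4-N7 drops to a single bond, and C6-N1 drops to a single bond. On the left stand two molecules. The nitrone has a double bond between C4 and N7; C4 carries one hydrogen and a vinyl group, N7 carries a methyl group and O8, and the formal charges are plus on N7 and minus on O8. The imine has a double bond between C6 and N1; C6 carries one hydrogen and a methyl group, and N1 carries a methyl group. On the right stands one molecule, a five-membered ring of two carbons, two nitrogens and one oxygen, closed in the order C4, N7, O8, N1, C6, with no formal charge on N7 or O8. The vinyl group stands on C4 of this ring and the carbon methyl group on C6. C4 and C6 are stereocentres in the product, each with its configuration as drawn.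

Only the level of the energy changes: the geometries are those of B3LYP-D3(BJ)/def2-SVP; the comparison is of electronic energies in the gas phase; by reaction energy is meant the difference between the separate, relaxed molecules of the two sides. The reaction energy of this step is 12.4 kcal/mol at B3LYP-D3(BJ)/def2-SVP, 6.7 kcal/mol at ωB97M-V/def2-TZVP: a shift of -5.7 kcal/mol. Over 73 counted steps of this class, the same change of level shifts the reaction energy by -2.9 kcal/mol in the median, by -5.4 kcal/mol to -1.5 kcal/mol in eight of ten; not among those counted, this step lies under that span. With a further step of this class in hand, the estimate of the reaction energy at ωB97M-V/def2-TZVP is the value at B3LYP-D3(BJ)/def2-SVP less 2.9 kcal/mol, with a margin of 2.5 kcal/mol (how far the span above reaches from its median); it is the shift's spread that the margin measures: how near either level comes to the true value is another matter. Applied to this step, the rule turns 12.4 kcal/mol into 9.5 kcal/mol (less 2.9 kcal/mol); at ωB97M-V/def2-TZVP the calculation gives 6.7 kcal/mol; the difference, 2.8 kcal/mol, is outside the margin.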